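The reactant `CC[CH2:4]/[CH:2]=[CH:8]\[CH:1]=[CH:6]/[C:11](OC)=[CH2:7]` carries an ethyl group on C4, the carbon that holds H4, and a methoxy group on C11, the carbon next to the methylene end C7. Between C4 and C11 the chain runs through C2, C8, C1 and C6. The step is drawn as `CC[CH2:4]/[CH:2]=[CH:8]\[CH:1]=[CH:6]/[C:11](OC)=[CH2:7]>>CC\[CH:4]=[CH:2]/[CH:8]=[CH:1]\[CH:6]=[C:11](\OC)[CH3:7]`.

As drawn, from left to right, this step is a [1,7]-sigmatropic hydrogen shift. The H4-C7 bond forms and the H4-C4 bond breaks. C4-C2, C8-C1 and C6-C11 each rise to a double bond, while C2-C8, C1-C6 and C11-C7 each drop to a single bond.

From these structures the forecaster reasoned that the methoxy group should push electron density into the C11-C7 double bond. That push should make C7 the accepting end and lower the barrier a little. The forecaster argued that the ethyl group should weaken the breaking bond and stabilise the new double bond at C4. The forecaster expected that bending the chain into a helix would cost energy and would outweigh these gains. The forecaster assumed that conjugation would stay unchanged between the two sides. It reasoned that the product should lie below the reactant, because more substituted alkenes should be more stable.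

For all that comes next, barriers are counted from the reactant at its lowest located minimum; unless something else is named they are given in electronic energy, in the gas phase, at ωB97M-V/def2-TZVP//B3LYP-D3(BJ)/def2-SVP. The calculation arrives at a barrier of 28.2 kcal/mol in electronic energy above the reactant at its lowest located minimum at ωB97M-V/def2-TZVP//B3LYP-D3(BJ)/def2-SVP in the gas phase. The blind forecast of 25.0 kcal/mol for the barrier in electronic energy above the reactant at its lowest located minimum at ωB97M-V/def2-TZVP//B3LYP-D3(BJ)/def2-SVP in the gas phase came out 3.2 kcal/mol too low.

The same saddle point and the same minima can be taken to other levels of theory. On the geometries optimised at B3LYP-D3(BJ)/def2-SVP, the saddle point's and those of the minima on both sides, the barrier in electronic energy above the reactant at its lowest located minimum in the gas phase comes to 21.8 kcal/mol at B3LYP-D3(BJ)/def2-SVP, 27.4 kcal/mol at B3LYP/6-31G(d), 22.6 kcal/mol at B3LYP-D3(BJ)/6-31G(d), 20.0 kcal/mol at PBE0-D3(BJ)/def2-SVP and 28.2 kcal/mol at ωB97M-V/def2-TZVP. The geometry's own level serves as the reference for the shifts. First, going from B3LYP-D3(BJ)/def2-SVP to B3LYP/6-31G(d)//B3LYP-D3(BJ)/def2-SVP, in electronic energy in the gas phase, raises the barrier, counted from the reactant at its lowest located minimum, by 5.6 kcal/mol. Next, going from B3LYP-D3(BJ)/def2-SVP to B3LYP-D3(BJ)/6-31G(d)//B3LYP-D3(BJ)/def2-SVP, in electronic energy in the gas phase, moves the barrier, counted from the reactant at its lowest located minimum, by 0.8 kcal/mol, which counts as about the same. Finally, going from B3LYP-D3(BJ)/def2-SVP to PBE0-D3(BJ)/def2-SVP//B3LYP-D3(BJ)/def2-SVP, in electronic energy in the gas phase, lowers the barrier, counted from the reactant at its lowest located minimum, by 1.8 kcal/mol.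

Where the step leads is the remaining question. The step closes with a reaction energy in electronic energy between the minima at the two ends of the path at ωB97M-V/def2-TZVP//B3LYP-D3(BJ)/def2-SVP in the gas phase that comes to -10.3 kcal/mol. The calculation also reports a reaction energy in electronic energy between the minima at the two ends of the path at B3LYP-D3(BJ)/def2-SVP in the gas phase that comes to -9.5 kcal/mol. A third figure is a reaction energy in electronic energy between the separate, relaxed molecules of the two sides at ωB97M-V/def2-TZVP//B3LYP-D3(BJ)/def2-SVP in the gas phase that comes to -4.0 kcal/mol. The blind forecast of -4.0 kcal/mol for the reaction energy in electronic energy between the separate, relaxed molecules of the two sides at ωB97M-V/def2-TZVP//B3LYP-D3(BJ)/def2-SVP in the gas phase came out exactly right, which counts as a hit.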